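Student: When someone quotes the barrier of this cycloaddition, which number do they mean?

Tutor: Look at the drawn structures before any number. The diene `[CH2:2]=[CH:5][C:4](=[CH2:9])Cl` carries a chlorine on C4, and its two methylene ends are C2 and C9. The alkene `[CH2:3]=[C:7](CO)C(=O)OC` has a bare methylene at C3, while C7 bears both a methyl ester group and a hydroxymethyl group. C2-C3 forms and C9-C7 forms, so a ring closes. C7 then has four carbon neighbours in the product `COC(=O)[C@@:7]1(CO)[CH2:3][CH2:2][CH:5]=[C:4](Cl)[CH2:9]1`. C2-C5, C4-C9 and C3-C7 drop to single bonds, and C5-C4 rises to a double bond, with the chlorine still on C4.

A forecaster who saw only these structures reasoned that the ester should make the alkene a good partner, while the chlorinated diene would be only moderately reactive. It thought that joining C9 to C7 would cost something against the other pairing, and that the doubly substituted C7 should add to the climb. It expected the trade of two pi bonds for two sigma bonds to release much energy, tempered somewhat by the loss of conjugation between the ester and its alkene.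

Now a convention is needed: energies are given in electronic energy at ωB97M-V/def2-TZVP//B3LYP-D3(BJ)/def2-SVP in the gas phase, unless something else is named, and a barrier is counted from the separated molecules. In that convention the saddle point, where the reacting atoms form a ring of six, stands at a barrier of 18.1 kcal/mol in electronic energy above the separated molecules at ωB97M-V/def2-TZVP//B3LYP-D3(BJ)/def2-SVP in the gas phase. The blind forecast of 22.0 kcal/mol for the barrier in electronic energy above the separated molecules at ωB97M-V/def2-TZVP//B3LYP-D3(BJ)/def2-SVP in the gas phase lies 3.9 kcal/mol over the calculated value. On the product side, the blind forecast of -35.0 kcal/mol for the reaction energy in electronic energy between the separate, relaxed molecules of the two sides at ωB97M-V/def2-TZVP//B3LYP-D3(BJ)/def2-SVP in the gas phase lies 13.7 kcal/mol over the calculated value.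

The same saddle point can be quoted in other kinds of energy. With the vibrations at rest counted in, we have a barrier of 19.7 kcal/mol in electronic energy with zero-point energy above the separated molecules at ωB97M-V/def2-TZVP//B3LYP-D3(BJ)/def2-SVP in the gas phase. The enthalpy of activation is the heat content of the saddle point minus that of the starting molecules, thermal terms included. For this step it is a barrier of 19.0 kcal/mol in enthalpy above the separated molecules at ωB97M-V/def2-TZVP//B3LYP-D3(BJ)/def2-SVP in the gas phase. Next comes a barrier of 33.8 kcal/mol in free energy (harmonic, 1 atm) above the separated molecules at ωB97M-V/def2-TZVP//B3LYP-D3(BJ)/def2-SVP in the gas phase. Treating the soft vibrations differently yields a barrier of 34.1 kcal/mol in free energy (low modes after Grimme, 1 atm) above the separated molecules at ωB97M-V/def2-TZVP//B3LYP-D3(BJ)/def2-SVP in the gas phase. Changing the standard state leaves a barrier of 31.9 kcal/mol in free energy (harmonic, 1 M) above the separated molecules at ωB97M-V/def2-TZVP//B3LYP-D3(BJ)/def2-SVP in the gas phase.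

Last, the method itself can be exchanged: with the saddle point and the minima on both sides kept as optimised at B3LYP-D3(BJ)/def2-SVP, the barrier in electronic energy above the separated molecules in the gas phase comes to 9.0 kcal/mol at B3LYP-D3(BJ)/def2-SVP, 15.4 kcal/mol at B3LYP-D3(BJ)/def2-TZVP, 14.7 kcal/mol at M06-2X/6-311+G(d,p), 17.0 kcal/mol at ωB97X-D/6-311+G(d,p) and 18.1 kcal/mol at ωB97M-V/def2-TZVP. The transition state computed for this step is the endo one.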